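Student: How high is the barrier for this alkene and peracid, and how much does that number depend on the level of theory?

Tutor: Start with the structures in `FC(F)(F)[C:9]1=[CH:2]CCCC1.C[C:10](=[O:5])[O:1][OH:8]>>FC(F)(F)[C@@:9]12CCCC[C@@H:2]1[O:8]2.C[C:10]([OH:5])=[O:1]`. On the left, C9 belongs to a six-membered ring and carries the trifluoromethyl group. A double bond joins it to C2, the ring carbon next door, which carries one hydrogen. In the peracid, O8 carries H8 and is bonded to O1. O1 is bonded to C10, which carries a methyl group and has a double bond to O5.

Now compare the right side. C9-O8 and C2-O8 are new bonds, which close a three-membered ring on O8. O8-O1 and O8-H8 break, and H8-O5 forms. C9-C2 drops to a single bond, C10-O5 drops to a single bond, and O1-C10 rises to a double bond. The step drawn here, read from left to right, is an epoxidation of an alkene by a peracid (the Prilezhaev reaction).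

The saddle point and the minima on both sides were optimised at B3LYP-D3(BJ)/def2-SVP, and every other level here is a single point on those geometries. How high does the saddle point stand? How much energy does the step release? What does each level give for these two quantities?

The level here is B3LYP-D3(BJ)/def2-SVP in the gas phase and the kind of energy electronic energy, save where another is named; a barrier is measured from the separated molecules. Begin with the level of the geometries, where the calculation gives a barrier of 12.8 kcal/mol above the separated molecules, in electronic energy at B3LYP-D3(BJ)/def2-SVP in the gas phase. For the whole step, the computed value is a reaction energy of -48.7 kcal/mol between the separate, relaxed molecules of the two sides, in electronic energy at B3LYP-D3(BJ)/def2-SVP in the gas phase.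

Now change the basis set alone. This single point has a barrier of 11.7 kcal/mol above the separated molecules, in electronic energy at B3LYP-D3(BJ)/6-31G(d)//B3LYP-D3(BJ)/def2-SVP in the gas phase. For the whole step it has a reaction energy of -46.8 kcal/mol between the separate, relaxed molecules of the two sides, in electronic energy at B3LYP-D3(BJ)/6-31G(d)//B3LYP-D3(BJ)/def2-SVP in the gas phase. Going from B3LYP-D3(BJ)/def2-SVP to B3LYP-D3(BJ)/6-31G(d)//B3LYP-D3(BJ)/def2-SVP, in electronic energy in the gas phase, lowers the barrier, counted from the separated molecules, by 1.1 kcal/mol.

Next, change both functional and basis set. Here the saddle point comes out with a barrier of 19.4 kcal/mol above the separated molecules, in electronic energy at PBE0-D3(BJ)/def2-TZVP//B3LYP-D3(BJ)/def2-SVP in the gas phase. The step as a whole comes out with a reaction energy of -50.1 kcal/mol between the separate, relaxed molecules of the two sides, in electronic energy at PBE0-D3(BJ)/def2-TZVP//B3LYP-D3(BJ)/def2-SVP in the gas phase. Going from B3LYP-D3(BJ)/def2-SVP to PBE0-D3(BJ)/def2-TZVP//B3LYP-D3(BJ)/def2-SVP, in electronic energy in the gas phase, raises the barrier, counted from the separated molecules, by 6.6 kcal/mol.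

Then return to the basis set of the geometries with a third functional. The calculation now has a barrier of 23.1 kcal/mol above the separated molecules, in electronic energy at ωB97X-D/def2-SVP//B3LYP-D3(BJ)/def2-SVP in the gas phase. Beside it stands a reaction energy of -54.4 kcal/mol between the separate, relaxed molecules of the two sides, in electronic energy at ωB97X-D/def2-SVP//B3LYP-D3(BJ)/def2-SVP in the gas phase. Going from B3LYP-D3(BJ)/def2-SVP to ωB97X-D/def2-SVP//B3LYP-D3(BJ)/def2-SVP, in electronic energy in the gas phase, raises the barrier, counted from the separated molecules, by 10.3 kcal/mol.

Finally, keep that functional and change the basis set. This single point yields a barrier of 25.7 kcal/mol above the separated molecules, in electronic energy at ωB97X-D/def2-TZVP//B3LYP-D3(BJ)/def2-SVP in the gas phase. Beside it stands a reaction energy of -50.8 kcal/mol between the separate, relaxed molecules of the two sides, in electronic energy at ωB97X-D/def2-TZVP//B3LYP-D3(BJ)/def2-SVP in the gas phase. Going from B3LYP-D3(BJ)/def2-SVP to ωB97X-D/def2-TZVP//B3LYP-D3(BJ)/def2-SVP, in electronic energy in the gas phase, raises the barrier, counted from the separated molecules, by 12.9 kcal/mol.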